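A forecaster working on this step could see the structures, the bonds that change, the level and the medium. It could see no energy, no length and no bond order from the calculation. The step as drawn is `CC[C@]1(C=O)C[C@H:4]2[CH:2]=[CH:8][C@@H:3]1[C:1](=O)[O:6]2>>O=[C:1]=[O:6].CC[C@]1(C=O)C[CH:4]=[CH:2][CH:8]=[CH:3]1`. As drawn, from left to right, this step is a retro-Diels-Alder loss of carbon dioxide from the bicyclic adduct of a 2-pyrone and an alkene.

Read atom by atom, the reactant has C3 and C4 as its two bridgeheads, and three bridges of two atoms each join them. One bridge is the lactone unit: C1, which carries the carbonyl oxygen, is bonded to C3, and O6 is bonded to C4. A second bridge is the alkene, with C8 on C3 and C2 on C4. The third bridge runs from a methylene group on C4 to the quaternary carbon on C3, and that quaternary carbon bears the ethyl group and the aldehyde group. Two bonds break, C3-C1 and C4-O6, and those two cuts release the whole lactone bridge as carbon dioxide. In the drawn product, C3-C8 and C2-C4 rise to double bonds and C8-C2 drops to a single bond. O6-C1 rises to a double bond in the departing molecule. What remains is a six-membered carbocycle holding a conjugated diene, with the quaternary carbon and the methylene group side by side.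

The forecaster assumed that the ethyl and aldehyde groups would lie outside conjugation with the reacting centres. It concluded that these groups should shift the barrier only slightly. Both breaking bonds were expected to be stretched at the saddle point, C4-O6 the further of the two. The forecaster reasoned that the lactone oxygen would be a good leaving atom. It expected the carbonyl carbon to keep a partial bond to C3 during the growth of conjugation in the new diene. The forecaster concluded that the transition state should be central because bond breaking would be advanced before the diene had formed.

Turning to the calculation, what follows is electronic energy at PBE0-D3(BJ)/def2-TZVP on geometries from B3LYP-D3(BJ)/def2-SVP in the gas phase, with each barrier counted from the minimum at the reactant end of the path, wherever nothing else is named. The calculation gives a 34.0 kcal/mol barrier at PBE0-D3(BJ)/def2-TZVP//B3LYP-D3(BJ)/def2-SVP in the gas phase, in electronic energy, above the minimum at the reactant end of the path. The blind forecast of 31.0 kcal/mol for the barrier in electronic energy above the minimum at the reactant end of the path at PBE0-D3(BJ)/def2-TZVP//B3LYP-D3(BJ)/def2-SVP in the gas phase turned out 3.0 kcal/mol too low. The same path carries a reaction energy of -2.8 kcal/mol at PBE0-D3(BJ)/def2-TZVP//B3LYP-D3(BJ)/def2-SVP in the gas phase, in electronic energy, between the minima at the two ends of the path.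

Back at the geometry, the optimised reactant has C3-C1 measuring 1.53 Å at the reactant end of the path and C4-O6 measuring 1.46 Å. The stretched framework shows C3-C1 measuring 1.78 Å at the transition state. The forecast of 2.10 Å for C3-C1 turned out 0.32 Å too long. The other breaking bond appears as C4-O6 measuring 2.21 Å. The forecast of 2.20 Å for C4-O6 turned out 0.01 Å too short, which counts as a hit.

By bond order is meant the Wiberg bond order in the IAO basis, by charge the IAO charge, at B3LYP-D3(BJ)/def2-SVP. With that measure, the bond order of C3-C1 at the transition state, 0.60, is larger than that of C4-O6, 0.25. The ring bonds that change order appear as C3-C8 with a bond order of 1.25 at the transition state, C2-C4 with a bond order of 1.42 and C8-C2 with a bond order of 1.46. Within the departing unit, the calculation places O6-C1 with a bond order of 1.52. On the lactone oxygen the path shows a charge of -0.34 e on O6 at the reactant end of the path and then a charge of -0.45 e on O6 at the transition state.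

The saddle point has a single imaginary frequency of 492i cm-1. Of the stretching of the two breaking bonds in the imaginary mode, C3-C1 makes up 61%. The next question is how far each breaking bond has travelled along its own change. C3-C1 stands at 36% of its change in bond order at the transition state, and C4-O6 stands at 72% of its change in bond order. On average the two breaking bonds stand at 54% of their change in bond order. The blind forecast that the transition state would be central holds: the saddle point is central.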